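Question: for the cycloaddition `C1CC1[N+:7](=[CH2:6])[O-:2].CC(=O)[C:8]#[CH:3]>>CC(=O)[C:8]1=[CH:3][O:2][N:7](C2CC2)[CH2:6]1`, how high is the barrier, how long are the two forming bonds at the saddle point, and where on the path does that saddle point lie?

The forecaster could see the drawn structures, the list of bonds that change, and the level and medium asked for; it could see no energy, no geometry and no bond order. From the drawing alone the following can be read. Partner A is `[CH2:6]=[N+:7]([O-:2])C1CC1`, which bears O2, C6 and N7, and partner B is `[CH:3]#[C:8]C(C)=O`, which bears C3 and C8. C6-C8 forms and O2-C3 forms, so a ring closes. The product ring has five members and carries the acetyl group on C8 and the cyclopropyl group on N7. C3 is the terminal carbon of the alkyne and bears only a hydrogen.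

The forecaster reasoned that the acetyl group pulls electron density out of the alkyne, so that the filled orbital of the nitrone would be the main donor. It thought that the oxygen would be the nucleophilic end of the nitrone, and that the bond from oxygen to the terminal carbon should therefore be the shorter of the two at the saddle point. The carbon-carbon bond was expected to be longer, since the forecaster judged bond formation at the acetyl-bearing carbon to be delayed. The cyclopropyl group was expected to cost next to nothing. The forecaster pictured both new bonds as distant from their final lengths and the alkyne as hardly bent, and it concluded that the transition state should be early. For the barrier it assumed a middling value for this kind of cycloaddition, and it reasoned that counting from the complex would absorb part of the cost of bringing the two molecules together.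

Now the calculation, beginning with the geometry. The path runs in one stage, and the reacting atoms form a ring of five atoms at the saddle point. The optimised saddle point has C6-C8 measuring 2.34 Å at the transition state. The forecast of 2.32 Å for C6-C8 was 0.02 Å too short, which counts as a hit. The other new contact appears as O2-C3 measuring 1.91 Å. On this length, the forecast of 2.12 Å for O2-C3 was 0.21 Å too long.

The next question is how far the bonding has come. A convention is needed here: bond orders are Wiberg bond orders in the IAO basis and charges are IAO charges, at B3LYP-D3(BJ)/def2-SVP. By that count, C6-C8 has covered 25% of the way to its product bond order at the transition state, and O2-C3 has covered 36% of the way to its product bond order. As an overall figure, the two forming bonds have made 31% of their change in bond order on average. As for the position on the path, the blind forecast that the transition state would be early holds: this is an early transition state.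

The energy comes at the end. One convention applies: unless something else is named, an energy here is a free energy (harmonic, 1 M) at ωB97M-V/def2-TZVP on geometries from B3LYP-D3(BJ)/def2-SVP in the gas phase, and a barrier is counted from the complex of the two partners. The climb to the saddle point comes out as a barrier of 15.9 kcal/mol in free energy (harmonic, 1 M) above the complex of the two partners at ωB97M-V/def2-TZVP//B3LYP-D3(BJ)/def2-SVP in the gas phase. The blind forecast of 17.0 kcal/mol for the barrier in free energy (harmonic, 1 M) above the complex of the two partners at ωB97M-V/def2-TZVP//B3LYP-D3(BJ)/def2-SVP in the gas phase was 1.1 kcal/mol too high, which counts as a hit.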